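Take what is drawn: `O(C(c1cnc2c(cnn2[c:8]1[O-:7])C(=O)OCC)=O)CC.[CH2:2](C=C)[Br:6]>>CCOC(c1cnc2n([c:8]1[O:7][CH2:2]C=C)ncc2C(OCC)=O)=O.[Br-:6]`. O7 bears the formal negative charge and sits on the ring carbon C8, whose ring neighbours are a carbon bearing an ester group and the nitrogen shared by the two fused rings. C2 is a methylene carbon bonded to Br6 and to the vinyl group. What must change between the two sides? O7-C2 forms and C2-Br6 breaks, and Br6 appears as bromide. The change drawn is an SN2 attack on an alkyl halide by an aryloxide. A name is no height. What is the barrier, and what exactly does that word mean here: which kind of energy, and counted from which zero? Each of those has to be fixed, or a figure says nothing. Here, gas-phase electronic energy is meant, counted from the separate molecules, save where noted. The source of energies and structures is the neural network potential OrbMol v2. With that fixed, this step carries a 12.3 kcal/mol barrier in electronic energy above the isolated molecules. What has to be known next is what the vibrations contribute, and how the softest among them are handled. The treatment of low modes after Grimme gives each vibration an entropy between that of a harmonic oscillator and that of a free rotor, the softer the vibration the closer to the rotor, while zero-point energy and enthalpy stay harmonic. What, then, is the height once that treatment and the standard state are included? The same saddle point now carries a 25.8 kcal/mol barrier in free energy (Grimme's treatment of low modes, 1 atm and 298 K) above the isolated molecules. Free energy in place of electronic energy raises the barrier measured from the separated molecules by 13.5 kcal/mol. One question remains: where is the zero? Two molecules apart are one choice; the two partners in contact are another. For that second choice this step carries a 23.4 kcal/mol barrier in electronic energy above the two partners' complex. Counting from the two partners' complex instead of the isolated molecules adds 11.1 kcal/mol to the electronic barrier. Beside it stands a 23.9 kcal/mol barrier in free energy above the two partners' complex. The path started from a single starting conformer. The potential imitates ωB97M-V in def2-TZVPD.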